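A: On seeing `C[O:9][CH2:2][CH:5](C)[N:7](C)C` set beside `C[O:9][CH:5](C)[CH2:2][N:7](C)C`, the forecaster thought of a double shift across a carbon-carbon bond that itself stays intact. The methoxy oxygen O9 and the dimethylamino nitrogen N7 trade places on the neighbouring carbons C2 and C5.

B: Spell out the bonds for me.

A: C2-N7 forms and C5-O9 forms. C2-O9 breaks and C5-N7 breaks. The reacting atoms make a ring of four atoms at the saddle point.

B: What did the forecaster make of the climb?

A: The forecaster reasoned that a neutral exchange of sigma bonds would have no charge separation to help it. It thought that both heteroatoms would have to bridge the two carbons at once in a tight four-centre arrangement. The forecaster argued that the lone pairs on oxygen and nitrogen could lend some stabilisation to the bridge, and that the methyl group on C5 could steady a partial positive character there. Even so, the forecaster expected the barrier to be the kind that goes with unassisted shifts of this sort.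

B: And the geometry?

A: The forecaster pictured both heteroatoms roughly midway between the two carbons, each stretched beyond a full bond but expected to stay inside nonbonded contact. It reasoned that the forming bond from nitrogen to C2 should be somewhat longer than the breaking bond from oxygen to C2, since the forecaster judged nitrogen the larger atom with the longer normal bond to carbon.

B: Where along the path would the saddle point sit?

A: The forecaster assumed that reactant and product would be close in energy, because swapping oxygen and nitrogen between a primary and a secondary carbon should cost nearly the same either way. From that the forecaster concluded that the transition state should be central.

B: Then on to the computed structure. Start with nitrogen at C2.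

A: The optimised saddle point has C2-N7 measuring 1.58 Å at the transition state. The forecast of 2.05 Å for C2-N7 came out 0.47 Å too long.

B: What is the distance in the product?

A: There the calculation finds C2-N7 measuring 1.45 Å at the product end of the path.

B: Now oxygen at the same carbon.

A: The reactant starts with C2-O9 measuring 1.41 Å at the reactant end of the path, and the saddle point shows C2-O9 measuring 2.35 Å at the transition state. On that distance, the forecast of 2.00 Å for C2-O9 came out 0.35 Å too short.

B: Where is the oxygen relative to C5?

A: C5-O9 at the transition state, 2.37 Å, and C2-O9, 2.35 Å, are about the same. The other bond of nitrogen appears as C5-N7 measuring 1.62 Å at the transition state.

B: How high is the saddle point? Give me the convention before the number.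

A: Here energies are given in electronic energy at ωB97M-V/def2-TZVP//B3LYP-D3(BJ)/def2-SVP in the gas phase, unless something else is named, and a barrier is counted from the minimum at the reactant end of the path. The climb comes out as a 76.5 kcal/mol barrier in electronic energy above the minimum at the reactant end of the path at ωB97M-V/def2-TZVP//B3LYP-D3(BJ)/def2-SVP in the gas phase. The blind forecast of 62.0 kcal/mol for the barrier in electronic energy above the minimum at the reactant end of the path at ωB97M-V/def2-TZVP//B3LYP-D3(BJ)/def2-SVP in the gas phase came out 14.5 kcal/mol too low.

B: And across the whole step?

A: The two minima are linked by a reaction energy in electronic energy between the minima at the two ends of the path at ωB97M-V/def2-TZVP//B3LYP-D3(BJ)/def2-SVP in the gas phase that comes to -2.9 kcal/mol.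

B: How far have the four bonds come at the top? Say what the measure is.

A: For that, the bond orders are of Wiberg's kind, in the IAO basis and the charges are IAO charges, at B3LYP-D3(BJ)/def2-SVP. At C2, C2-N7 has covered 76% of the way to its product bond order at the transition state, and C2-O9 has covered 91% of the way to its product bond order.

B: And at C5?

A: C5-N7 has covered 27% of the way to its product bond order, while C5-O9 has covered 6% of the way to its product bond order.

B: What happens to the charge on the oxygen?

A: It goes from -0.39 e on O9 at the reactant end of the path to -0.75 e on O9 at the transition state. The forecaster's guess that there would be no charge separation does not hold.

B: Then the average over the four bonds?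

A: The four forming and breaking bonds have made 50% of their change in bond order on average. As to the position of the saddle point, the blind forecast that the transition state would be central holds: the saddle point is central.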